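In `CCC[C:8]#[N+:7][S-:6].CC(C)(C)[C:3]#[CH:4]>>CCC[c:8]1[n:7][s:6][cH:4][c:3]1C(C)(C)C` a propyl group sits on C8, which is joined to N7, and N7 to S6. On the other partner a tert-butyl group sits on C3, while C4 carries a hydrogen. Two bonds form, C8-C3 and S6-C4. The product ring has five atoms, and the propyl and tert-butyl groups end up on neighbouring ring carbons.

The step drawn here, read from left to right, is a 1,3-dipolar cycloaddition of a nitrile sulfide to an alkyne.

The forecaster reasoned that the large sulfur end and the weak nitrogen-sulfur link would give the dipole a small gap between its frontier orbitals. That gap should make the dipole easy to add across the alkyne. The forecaster expected the filled orbital of the alkyne to feed the empty orbital of the dipole at C8. The tert-butyl group beside the propyl group should add somewhat to the climb. Two new sigma bonds and a stable ring in place of a weak dipole should make the step strongly downhill. The forecaster thought the neighbouring groups on the ring would offset that only slightly.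

Now for figures. Barriers are counted from the separated molecules; unless something else is named they are given in electronic energy, in the gas phase, at ωB97M-V/def2-TZVP//B3LYP-D3(BJ)/def2-SVP. The calculation arrives at a 16.4 kcal/mol barrier in electronic energy above the separated molecules at ωB97M-V/def2-TZVP//B3LYP-D3(BJ)/def2-SVP in the gas phase. The blind forecast of 13.0 kcal/mol for the barrier in electronic energy above the separated molecules at ωB97M-V/def2-TZVP//B3LYP-D3(BJ)/def2-SVP in the gas phase came out 3.4 kcal/mol too low.

That figure is the bare electronic energy. Zero-point energy is the vibrational energy that a molecule keeps even in its lowest state. With that term included, the saddle point comes to a 17.0 kcal/mol barrier in electronic energy with zero-point energy above the separated molecules at ωB97M-V/def2-TZVP//B3LYP-D3(BJ)/def2-SVP in the gas phase. Going from electronic energy to electronic energy with zero-point energy at B3LYP-D3(BJ)/def2-SVP in the gas phase moves the barrier, counted from the separated molecules, by 0.6 kcal/mol, which counts as about the same.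

Enthalpy is the next kind of energy, and here the step has a 16.8 kcal/mol barrier in enthalpy above the separated molecules at ωB97M-V/def2-TZVP//B3LYP-D3(BJ)/def2-SVP in the gas phase. Going from electronic energy to enthalpy at B3LYP-D3(BJ)/def2-SVP in the gas phase moves the barrier, counted from the separated molecules, by 0.4 kcal/mol, which counts as about the same.

Free energy is where a chemist planning a reaction tends to look, and it brings a 28.9 kcal/mol barrier in free energy (harmonic, 1 atm) above the separated molecules at ωB97M-V/def2-TZVP//B3LYP-D3(BJ)/def2-SVP in the gas phase. Going from electronic energy to free energy (harmonic, 1 atm) at B3LYP-D3(BJ)/def2-SVP in the gas phase raises the barrier, counted from the separated molecules, by 12.5 kcal/mol. A different treatment of the low modes yields a 29.7 kcal/mol barrier in free energy (low modes after Grimme, 1 atm) above the separated molecules at ωB97M-V/def2-TZVP//B3LYP-D3(BJ)/def2-SVP in the gas phase. Going from electronic energy to free energy (low modes after Grimme, 1 atm) at B3LYP-D3(BJ)/def2-SVP in the gas phase raises the barrier, counted from the separated molecules, by 13.3 kcal/mol.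

The standard state comes next. The harmonic treatment then yields a 27.0 kcal/mol barrier in free energy (harmonic, 1 M) above the separated molecules at ωB97M-V/def2-TZVP//B3LYP-D3(BJ)/def2-SVP in the gas phase. Going from electronic energy to free energy (harmonic, 1 M) at B3LYP-D3(BJ)/def2-SVP in the gas phase raises the barrier, counted from the separated molecules, by 10.6 kcal/mol. The low-mode treatment on that standard state yields a 27.8 kcal/mol barrier in free energy (low modes after Grimme, 1 M) above the separated molecules at ωB97M-V/def2-TZVP//B3LYP-D3(BJ)/def2-SVP in the gas phase. Going from electronic energy to free energy (low modes after Grimme, 1 M) at B3LYP-D3(BJ)/def2-SVP in the gas phase raises the barrier, counted from the separated molecules, by 11.4 kcal/mol.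

Next, keep the structures and change only the method. Side by side, the barrier in electronic energy above the separated molecules in the gas phase, always with the saddle point and the minima on both sides as optimised at B3LYP-D3(BJ)/def2-SVP, comes to 11.8 kcal/mol at B3LYP-D3(BJ)/def2-SVP, 14.1 kcal/mol at B3LYP-D3(BJ)/def2-TZVP, 17.7 kcal/mol at M06-2X/6-311+G(d,p), 18.4 kcal/mol at M06-2X/def2-TZVP and 16.4 kcal/mol at ωB97M-V/def2-TZVP. Going from B3LYP-D3(BJ)/def2-SVP to B3LYP-D3(BJ)/def2-TZVP//B3LYP-D3(BJ)/def2-SVP, in electronic energy in the gas phase, raises the barrier, counted from the separated molecules, by 2.3 kcal/mol. Then, going from B3LYP-D3(BJ)/def2-SVP to M06-2X/6-311+G(d,p)//B3LYP-D3(BJ)/def2-SVP, in electronic energy in the gas phase, raises the barrier, counted from the separated molecules, by 5.9 kcal/mol. And going from B3LYP-D3(BJ)/def2-SVP to M06-2X/def2-TZVP//B3LYP-D3(BJ)/def2-SVP, in electronic energy in the gas phase, raises the barrier, counted from the separated molecules, by 6.6 kcal/mol.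

Where does the step lead? The path has a -68.7 kcal/mol reaction energy in electronic energy between the minima at the two ends of the path at B3LYP-D3(BJ)/def2-SVP in the gas phase. The same path has a -75.0 kcal/mol reaction energy in electronic energy between the minima at the two ends of the path at ωB97M-V/def2-TZVP//B3LYP-D3(BJ)/def2-SVP in the gas phase. The free molecules give a -81.5 kcal/mol reaction energy in electronic energy between the separate, relaxed molecules of the two sides at ωB97M-V/def2-TZVP//B3LYP-D3(BJ)/def2-SVP in the gas phase. The blind forecast of -72.0 kcal/mol for the reaction energy in electronic energy between the separate, relaxed molecules of the two sides at ωB97M-V/def2-TZVP//B3LYP-D3(BJ)/def2-SVP in the gas phase came out 9.5 kcal/mol too high.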